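On the left of `CO[C:6](NC[CH3:2])=[O:8]>>CO[C@:6]1([OH:8])NC[CH2:2]1`, the carbonyl carbon C6 carries three groups: the double-bonded oxygen O8, a methoxy group and a nitrogen bearing one hydrogen. The nitrogen's remaining partner is an ethyl group, and C2 is the methyl end of that ethyl group, with H2 as one of its three hydrogens. The steps classed with this one are steps that start from one molecule, taken from two public data sets and computed anew; they share one pattern of bonds with it: a carbon-carbon bond forms, a hydrogen-oxygen bond forms, a carbon-hydrogen bond breaks and a carbon-oxygen double bond becomes a single bond. Of a structure only the changing bonds, and which of them have an atom in common, decide on membership; 10 non-hydrogen atoms is the largest member's size. The reactant is a methyl carbamate with the ethyl group on nitrogen, and it reacts within the one molecule. C2 and C6 are linked through a chain of two atoms, the methylene carbon and the nitrogen. The carbon end of the step is therefore an unactivated-looking methyl carbon as drawn, with nothing on C2 but hydrogens and the methylene neighbour, and the other end is the carbonyl group. In this step C2-H2 breaks, and H2 passes to the carbonyl oxygen, where the new O8-H2 bond forms. C2-C6 forms as a new bond, and C6-O8 drops to a single bond. At the saddle point the reacting atoms C2, C6, O8 and H2 form a ring of four atoms. The product is an azetidine, a four-membered ring of C6, C2, the methylene carbon and the nitrogen. Its C6 now bears the methoxy group and a hydroxyl group, O8 with the former H2, beside its two ring bonds, and C2 is now a ring methylene. The two barriers told here count from the minimum at the reactant end of the path; in this class one molecule passes through the saddle point; all at B3LYP-D3(BJ)/def2-SVP, geometries and harmonic frequencies too, as an ideal gas at 298.15 K and 1 atm. The Gibbs free energy of activation is the electronic barrier plus the changes in zero-point energy and thermal enthalpy, plus the entropy term, which is minus the temperature times the change in entropy. The electronic barrier of this step, 94.1 kcal/mol, becomes 92.7 kcal/mol in free energy: the correction amounts to -1.4 kcal/mol. 96 steps counted for the class: a median correction of -2.3 kcal/mol, four in five between -3.3 kcal/mol and -1.1 kcal/mol; this step's correction lies inside that range. An estimate for a further step of the class: its electronic barrier with 2.3 kcal/mol taken off, give or take 1.2 kcal/mol; at least four counted steps in five bear that out. The rule's answer for this step is 91.8 kcal/mol, the calculated barrier 92.7 kcal/mol; they part by 0.9 kcal/mol: inside the margin.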